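`COC(=O)O[C@@H]1C[C@H:3]2[C:1](C(=O)OC)=[CH:9][C@@H:2]1[C:7](=O)[O:5]2`

On the reacting atoms of this bicyclic reactant stands a lactone bridge. C7 is a carbonyl carbon bonded to C2 and to the bridge oxygen O5, and O5 is bonded to C3. C3 is bonded to C1, which bears the ester group and a double bond to C9, and the other neighbour of C9 is C2. The carbocycle of the reactant has six members. The methyl carbonate group stands on the ring carbon next to C2, and a methylene group links that carbon to C3.

The step as drawn is `COC(=O)O[C@@H]1C[C@H:3]2[C:1](C(=O)OC)=[CH:9][C@@H:2]1[C:7](=O)[O:5]2>>COC(=O)O[C@@H]1C[CH:3]=[C:1](C(=O)OC)[CH:9]=[CH:2]1.O=[C:7]=[O:5]`. As drawn, from left to right, this step is a retro-Diels-Alder loss of carbon dioxide from the bicyclic adduct of a 2-pyrone and an alkene.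

Two bonds break, and both belong to the bridge: C2-C7 breaks, and C3-O5 breaks. In the drawn product, C1-C3 rises to a double bond, C2-C9 rises to a double bond, and C9-C1 drops to a single bond. O5-C7 rises to a double bond in the departing carbon dioxide.

How high is the barrier of this step? How far does that number move when the geometries stay as they are and the method behind the energy is exchanged? And where does the step end in energy?

A convention comes in here: what follows is electronic energy at ωB97M-V/def2-TZVP on geometries from B3LYP-D3(BJ)/def2-SVP in the gas phase wherever nothing else is named, with each barrier counted from the reactant at its lowest located minimum. The calculation finds for this step a 38.3 kcal/mol barrier in electronic energy above the reactant at its lowest located minimum at ωB97M-V/def2-TZVP//B3LYP-D3(BJ)/def2-SVP in the gas phase.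

Now the level of theory. With the structures held in place and the energy evaluation alone exchanged, the barrier in electronic energy above the reactant at its lowest located minimum in the gas phase, always with the saddle point and the minima on both sides as optimised at B3LYP-D3(BJ)/def2-SVP, comes to 31.7 kcal/mol at B3LYP-D3(BJ)/def2-SVP, 38.2 kcal/mol at M06-2X/6-311+G(d,p), 38.7 kcal/mol at M06-2X/def2-TZVP, 35.5 kcal/mol at PBE0-D3(BJ)/def2-TZVP and 38.3 kcal/mol at ωB97M-V/def2-TZVP. Each of these values belongs to one and the same saddle point.

Each can also be read as a shift from the level on which the geometries were optimised. Taking that level as the reference, in electronic energy in the gas phase, the change from B3LYP-D3(BJ)/def2-SVP to M06-2X/6-311+G(d,p)//B3LYP-D3(BJ)/def2-SVP raises the barrier, counted from the reactant at its lowest located minimum, by 6.5 kcal/mol. Next, in electronic energy in the gas phase, the change from B3LYP-D3(BJ)/def2-SVP to M06-2X/def2-TZVP//B3LYP-D3(BJ)/def2-SVP raises the barrier, counted from the reactant at its lowest located minimum, by 7.0 kcal/mol. Then, in electronic energy in the gas phase, the change from B3LYP-D3(BJ)/def2-SVP to PBE0-D3(BJ)/def2-TZVP//B3LYP-D3(BJ)/def2-SVP raises the barrier, counted from the reactant at its lowest located minimum, by 3.8 kcal/mol.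

That leaves the end of the path, with the six-membered ring and carbon dioxide apart. The step has a -11.6 kcal/mol reaction energy in electronic energy between the minima at the two ends of the path at B3LYP-D3(BJ)/def2-SVP in the gas phase. It has a -8.2 kcal/mol reaction energy in electronic energy between the minima at the two ends of the path at ωB97M-V/def2-TZVP//B3LYP-D3(BJ)/def2-SVP in the gas phase.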